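Which bonds have to be made and broken in `C1CC1/[N:2]=[CH:1]/[CH:8]=[N+:3]=[N-:9]>>C1CC1[n:2]1[n:9][n:3][cH:8][cH:1]1`? As drawn, from left to right, this step is a ring closure of an alpha-diazoimine to a 1,2,3-triazole.

One bond has to be made, N2-N9, and no bond has to be broken.

What is the molecule on the left? It is an open chain of five atoms: N9, N3, C8, C1, N2. N9 and N3 make up the diazo group on C8, with a formal negative charge on N9 and a formal positive charge on N3. C1 and N2 make up the imine, and a single bond joins C1 to C8.

What is the molecule on the right? It is a neutral five-membered ring of N2, N9, N3, C8 and C1, with its three nitrogen atoms in a row.

What becomes of the bonds next to the new one? N2-C1 and C8-N3 drop to single bonds, and C1-C8 rises to a double bond.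

What sits at the reacting atoms? N2 bears a cyclopropyl group, N9 bears no substituent, and C1 and C8 each bear one hydrogen atom.

The two levels differ in how the energy is computed, not in the structures: the geometries are those of B3LYP-D3(BJ)/def2-SVP; all energies are electronic energies in the gas phase; by reaction energy is meant the difference between the reactant and the product, each at its lowest located minimum. From M06-2X/def2-TZVP to ωB97M-V/def2-TZVP this step's reaction energy goes from -22.1 kcal/mol to -24.0 kcal/mol; that is a shift of -1.9 kcal/mol. Among the 92 steps counted for this class, the median shift is -2.4 kcal/mol and eight of ten fall between -2.9 kcal/mol and -1.8 kcal/mol; among those counted, this step lies inside that span. For a further step in this class, the class's rule gives that step's reaction energy at ωB97M-V/def2-TZVP as the one at M06-2X/def2-TZVP less 2.4 kcal/mol, usually to within 0.6 kcal/mol, as far as that span reaches from the median; such a margin covers the move from one level to the other and says nothing of the error left at the second. On this step: -22.1 kcal/mol less 2.4 kcal/mol gives -24.5 kcal/mol; the value computed at ωB97M-V/def2-TZVP is -24.0 kcal/mol, a gap of 0.5 kcal/mol, inside the margin.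

How often such an estimate holds was counted on some computed cases of the class; for further cases it may hold less often.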